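Here is the step: `[RhH:5]<-1(<-[C-]#[O+])(<-[P](C(C)C)(C(C)C)C(C)C)(<-[C-:3]#[O+])<-[CH:1](=[CH2:2]1)C/C=C\C/C=C\CCOS(=O)(O)=O>>[Rh:5](<-[C-]#[O+])(<-[P](C(C)C)(C(C)C)C(C)C)(<-[C-:3]#[O+])[C@H:1]([CH3:2])C/C=C\C/C=C\CCOS(=O)(O)=O`

I start at the sulfate group and follow the chain past its inner alkenes to the terminal alkene C1-C2, which sits on Rh5. An arrow shows a ligand atom that lends electrons to the metal, and neighbouring carbons with arrows are held side-on as one unit. The ligands of Rh5 at the start include triisopropylphosphine and two carbon monoxide ligands. Rh5 also holds H5. The step is a hydride shift from rhodium to the end carbon of a bound alkene. As drawn, C2-H5 forms, and Rh5-H5 and Rh5-C2 break. OrbMol v2 (a neural network potential) produced the energies and structures. At the start the alkene lies across the line from Rh5 to H5, so its turn is part of the climb.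

The forecaster saw a note on the starting form, the drawing and the kind of step, and no number. It read the metal as a hydride with a full electron count, and it took the cost of the climb to lie in turning the C1-C2 axis into the plane of the metal-hydrogen bond and then bending H5 toward C2. It reasoned that the carbon monoxide ligands drew electron density off the metal, loosened the alkene and made that turn fairly cheap. It saw an alkyl product short of a full count, with nothing to make up for the loss, and it looked for a step that was level or mildly uphill, with a saddle that was not especially early. It noted that this route set the substituted carbon C1 on the metal beside the triisopropylphosphine, and it charged some extra cost for that crowding. It treated the remote chain and the sulfate group mostly as spectators, and it settled on a barrier of middling height, with H5 still firmly on the metal at the saddle and the contact between H5 and C2 still long.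

Now I open the calculation. OrbMol v2 was fitted to ωB97M-V/def2-TZVPD; a small network trained at that level on similar steps corrected the electronic energies. The electronic energies contain no zero-point energy, while a hydrogen moves in this step. Barriers count from the starting form, as gas-phase electronic energy. I read off a climb of 15.3 kcal/mol to the saddle point. One initial conformer lies behind the barrier. For the barrier the guess came to 14.0 kcal/mol, 1.3 kcal/mol too low. The end lies at -0.9 kcal/mol against the start, which counts as level.

I turn to the bonds that move. In the first minimum Rh5-H5 is 1.56 Å, at the transition state 1.62 Å. For Rh5-H5 in the transition state the guess stood at 1.66 Å, 0.04 Å too long. At the saddle point C2-H5 is 1.60 Å, in the second minimum 1.09 Å. For C2-H5 in the transition structure the forecast was 1.75 Å, 0.15 Å too long. At the transition state Rh5-C2 reads 2.25 Å. Rh5-C1 is 2.14 Å at the transition state. At the transition state C1-C2 reads 1.43 Å; it is 1.39 Å in the first minimum and 1.54 Å in the second minimum.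

I check the frame around the metal. At the saddle point the angle C1-Rh5-H5 comes to 76°. The angle Rh5-H5-C2 is 89° at the transition state. Rh5-C3 runs from 1.93 Å in the first minimum to 1.97 Å at the transition state and to 1.89 Å in the second minimum.

I finish with the limits of this work. Forms with the ligands rearranged were not computed. Just this one step of the cycle was calculated.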